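`CO[C:7]([O:4][CH2:9][C:3](O[Si](C)(C)C)=[CH2:5])=[S:1]`

One bond has to be made, S1-C5, and one has to be broken, O4-C9, in the step `CO[C:7]([O:4][CH2:9][C:3](O[Si](C)(C)C)=[CH2:5])=[S:1]>>CO[C:7](=[O:4])[S:1][CH2:5][C:3](O[Si](C)(C)C)=[CH2:9]`. The step drawn here, read from left to right, is a [3,3] rearrangement of an O-allylic thiono compound to the S-allylic thiolo compound, drawn as one step. The reactant, `[CH2:5]=[C:3]([CH2:9][O:4][C:7](=[S:1])OC)O[Si](C)(C)C`, holds the six reacting atoms in an open chain running S1, C7, O4, C9, C3, C5. C7 is a thiocarbonyl carbon: it carries a double bond to S1, a single bond to O4 and a methoxy group. O4 links C7 to C9, a methylene carbon with two hydrogens. C3 stands between C9 and C5, has no hydrogen, and bears a trimethylsilyloxy group, attached through its oxygen. C5 is the methylene end of the double bond from C3. The product is `[CH2:9]=[C:3]([CH2:5][S:1][C:7](=[O:4])OC)O[Si](C)(C)C`. C7-O4 rises to a double bond and S1-C7 drops to a single bond. C7 is then a carbonyl carbon bearing the methoxy group and S1. C9-C3 rises to a double bond and C3-C5 drops to a single bond. C9 is now the methylene end of the alkene, and C5 is the methylene carbon between S1 and C3. O4 is bonded to C7 alone, and S1 is bonded to C7 and C5. A reaction energy is the difference between the reactant and the product, each at its lowest located minimum; only the level of the energy changes: the geometries are those of B3LYP-D3(BJ)/def2-SVP; electronic energies in the gas phase are used throughout. From B3LYP-D3(BJ)/def2-SVP to ωB97M-V/def2-TZVP this step's reaction energy goes from -16.6 kcal/mol to -19.2 kcal/mol; the shift is -2.6 kcal/mol. Within the class, over 344 counted steps, the median shift is -1.3 kcal/mol and eight of ten fall between -1.9 kcal/mol and -0.8 kcal/mol; among those counted, this step lies under that span. For a further step of this class, its reaction energy at B3LYP-D3(BJ)/def2-SVP less 1.3 kcal/mol stands for the one at ωB97M-V/def2-TZVP, with a margin of 0.6 kcal/mol, that span's farthest reach from its median; the margin tells how well the one level can stand in for the other in this class, not how accurate either is. Worked on this step, -16.6 kcal/mol less 1.3 kcal/mol makes -17.9 kcal/mol; the value computed at ωB97M-V/def2-TZVP is -19.2 kcal/mol, a gap of 1.3 kcal/mol, outside the margin.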